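`F[C:1]F.c1cc([C:2]2=[CH:8]CCCC2)co1`

Bonds C1-C8 and C1-C2, and the double bond C8-C2: what becomes of them in `F[C:1]F.c1cc([C:2]2=[CH:8]CCCC2)co1>>F[C:1]1(F)[C@H:8]2CCCC[C@@:2]12c1ccoc1`?

The step drawn here, read from left to right, is an addition of a singlet carbene to an alkene (cyclopropanation).

What are the two molecules on the left? One is difluorocarbene, whose carbon C1 carries two fluorine atoms and has no further bond. The other is a cyclohexene with a furan ring as its substituent. C8, at one end of the double bond, bears one hydrogen and one ring methylene. C2, at the other end, bears a ring methylene and the furan ring, attached through a furan carbon that is not bonded to the oxygen.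

What stands on the right? There is one molecule, a bicycle with a three-membered ring fused to a six-membered ring. The three-membered ring is made up of C1, C2 and C8, and the two rings share C8-C2.

Which bonds change? C1-C8 forms and C1-C2 forms, and both are new to the carbene carbon. C8-C2 drops to a single bond, and no bond breaks.

What sits at C2 and C8 in the product? C2 has four carbon neighbours and no hydrogen: C1, C8, the ring methylene and the furan carbon. C8 has three carbon neighbours and its hydrogen. Both atoms are drawn with a defined configuration.

The two levels differ in how the energy is computed, not in the structures: the geometries are those of B3LYP-D3(BJ)/def2-SVP; electronic energies in the gas phase are used throughout; each reaction energy is taken between the separate, relaxed molecules of the two sides.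

This step's reaction energy reads -47.7 kcal/mol at M06-2X/def2-TZVP and -45.4 kcal/mol at ωB97M-V/def2-TZVP; that is a shift of +2.3 kcal/mol.

Within the class, over 153 counted steps, the median shift is +2.9 kcal/mol and eight of ten fall between +2.3 kcal/mol and +3.4 kcal/mol; this step, one of those counted, lies at the lower end of that span.

With a further step of this class in hand, add 2.9 kcal/mol to the value at M06-2X/def2-TZVP, and the result estimates that step's reaction energy at ωB97M-V/def2-TZVP, with a margin of 0.6 kcal/mol, as far as that span reaches from the median; such a margin covers the move from one level to the other and says nothing of the error left at the second.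

On this step: -47.7 kcal/mol plus 2.9 kcal/mol gives -44.8 kcal/mol; at ωB97M-V/def2-TZVP the calculation gives -45.4 kcal/mol, a gap of 0.6 kcal/mol, inside the margin; the rule aside, 2.3 kcal/mol separates the value at M06-2X/def2-TZVP from the value at ωB97M-V/def2-TZVP.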